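`COc1ccc([C:4]2=[C:1](Cl)[CH2:2][O:6][C:9](=O)[CH2:3]2)cc1`

Bonds to make between atoms that were apart: none. C3-C9 breaks and C2-O6 breaks, and everything else happens between atoms that are already joined. C3-C4 rises to a double bond, C1-C2 rises to a double bond, and O6-C9 rises to a double bond, while C4-C1 drops to a single bond.

Now the molecule these labels belong to. The reactant, `COc1ccc(C2=C(Cl)COC(=O)C2)cc1`, is a six-membered cyclic ester with one carbon-carbon double bond in the ring. With its labels it reads `COc1ccc([C:4]2=[C:1](Cl)[CH2:2][O:6][C:9](=O)[CH2:3]2)cc1`. Going round the ring: C4, C1, C2, O6, C9, C3, and back to C4. C9 is the carbonyl carbon, and its unlabelled carbonyl oxygen lies outside the ring. O6 is the ring oxygen. C2 and C3 are the two ring methylene carbons: C2 stands between C1 and O6, C3 between C9 and C4. C1 carries the chlorine. C4 carries a benzene ring with a methoxy group para to the point of attachment. Both substituents stand on the ring's drawn double bond. Neither is attached to an atom of a breaking bond; each stands on an atom next to one.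

As one drawn step the whole thing is `COc1ccc([C:4]2=[C:1](Cl)[CH2:2][O:6][C:9](=O)[CH2:3]2)cc1>>COc1ccc([C:4]([C:1](Cl)=[CH2:2])=[CH2:3])cc1.O=[C:9]=[O:6]`. Two molecules come out. C9 leaves with O6 and the carbonyl oxygen as carbon dioxide, `O=C=O`. The rest is the open-chain diene `C=C(Cl)C(=C)c1ccc(OC)cc1`, labelled `COc1ccc([C:4]([C:1](Cl)=[CH2:2])=[CH2:3])cc1`, with its four-carbon chain running C2, C1, C4, C3. C2 and C3 are now its two methylene ends. The chlorine stays on C1 and the methoxyphenyl group stays on C4, so these two groups end up on the inner carbons of the diene, on neighbouring atoms.

This reaction's class has a card, which rests on 38 reactions of our own computing; each is, as drawn, a retro-hetero-Diels-Alder loss of carbon dioxide from a 3,6-dihydro-2-pyranone to a diene, and has a path that joins its two ends; all of them start from a 3,6-dihydro-2-pyranone with groups at positions 4 and 5, and have an aryl or hetaryl group as their varied group; of this reaction the same holds, and the card was counted without it. A barrier counts from the minimum at the reactant end of the path; all energies are electronic, at ωB97M-V/def2-TZVP//B3LYP-D3(BJ)/def2-SVP in the gas phase. Eight of ten barriers of the card lie between 43.0 kcal/mol and 48.5 kcal/mol; the median, 44.5 kcal/mol, is the estimate for this reaction. As an estimate for a member left out, the median of the others has a mean absolute error of 1.7 kcal/mol; for 71% of the members it lies within two kcal/mol. Computed for this reaction itself, the barrier is 44.0 kcal/mol. Against the card's middle eight tenths this barrier lies inside the span. The estimate missed by 0.5 kcal/mol, too high; that is smaller than the card's mean error of 1.7 kcal/mol. At the saddle point, for C3-C9 eight of ten of the card's reactions have 1.70 Å to 1.78 Å; their median, the estimate, is 1.75 Å, and the calculation gives 1.70 Å, 0.05 Å from it; for C2-O6 eight of ten of the card's reactions have 2.17 Å to 2.25 Å; their median, the estimate, is 2.22 Å, and the calculation gives 2.26 Å, 0.04 Å from it. Judged by how far the bond changes have come, the transition state is central.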